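The bonds to make in `Br[C:2]([CH:3]=[CH2:8])=[CH2:1].O=C1OC[CH:5]=[CH:4]1>>O=C1OC[C@H:5]2[CH2:8][CH:3]=[C:2](Br)[CH2:1][C@@H:4]12` are C8-C5 and C1-C4, and no bond breaks. As drawn, from left to right, this step is a Diels-Alder reaction. One partner is `[CH2:8]=[CH:3][C:2](=[CH2:1])Br`, a diene with methylene ends at C1 and C8. Its inner carbons are C2, which carries the bromine, and C3, which carries a hydrogen. As drawn, C2-C1 and C8-C3 are its double bonds, and C3-C2 is the single bond between them. The other partner is `O=C1[CH:4]=[CH:5]CO1`, a five-membered unsaturated lactone. Its ring holds one oxygen, the carbonyl carbon, one methylene and the alkene carbons C4 and C5, and each of those two alkene carbons carries one hydrogen. C4 is attached to the carbonyl carbon; C5 is attached to the ring methylene, which is bonded to the ring oxygen. So the methylene end C1, beside the bromine-bearing carbon, bonds to C4, the alkene carbon beside the carbonyl. The methylene end C8, beside C3, bonds to C5. C2-C1 drops to a single bond, C8-C3 drops to a single bond, and C5-C4 drops to a single bond. C3-C2 rises to a double bond. At the saddle point the reacting atoms C1, C2, C3, C8, C5 and C4 form a ring of six atoms, and the shape is exo. The product `O=C1OC[C@H:5]2[CH2:8][CH:3]=[C:2](Br)[CH2:1][C@@H:4]12` has a new six-membered carbon ring fused to the lactone at C4 and C5, both drawn as stereocentres. C1 and C8 are now ring methylenes, and the bromine sits on C2, an alkene carbon of the new ring. Counted from the separated molecules: electronic energies, gas phase, geometries from B3LYP-D3(BJ)/def2-SVP throughout. Between M06-2X/def2-TZVP and ωB97M-V/def2-TZVP this step's barrier moves by +0.6 kcal/mol: from 20.0 kcal/mol to 20.6 kcal/mol. The 3,831 steps of its class computed alike show +0.7 kcal/mol in the median for that change, eight of ten between -0.2 kcal/mol and +1.2 kcal/mol: this step lies inside that span. What to allow for on a next step of this class computed alike: 0.9 kcal/mol around the barrier at M06-2X/def2-TZVP with the class's median added, as in eight of ten or more of these steps. This step's own sum, 20.7 kcal/mol, misses its barrier at ωB97M-V/def2-TZVP by 0.1 kcal/mol: within the allowance.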